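What do the drawn structures show, before any energy is asked for? The reactant `c1c[cH:3][nH:2][n:4]1` is a five-membered ring with two adjacent nitrogen atoms. N2 carries one hydrogen of its own and is bonded to N4 on one side and to C3 on the other. C3 carries H3. In the product `C1=[N:4][NH2+:2][C-:3]=C1` the former H3 sits on N2, which then holds two hydrogen atoms and a formal positive charge, and C3 is left with a formal negative charge and no hydrogen. So C3-H3 breaks and N2-H3 forms, and the hydrogen moves between two atoms that are bonded to each other. At the saddle point the reacting atoms N2, C3 and H3 form a ring of three atoms.

A sceptic cannot take a barrier without asking what kind of number it is. What is the energy, at which level were the structures found, and from where is the climb counted? The convention comes before any value: energies are given in electronic energy at B3LYP-D3(BJ)/def2-SVP in the gas phase, unless something else is named, and a barrier is counted from the minimum at the reactant end of the path.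

How high, then, is the climb for this hydrogen shift? At the level that gave the structures the calculation gives a barrier in electronic energy above the minimum at the reactant end of the path at B3LYP-D3(BJ)/def2-SVP in the gas phase that comes to 91.1 kcal/mol. Where does the path end? For the charge-separated product the calculation gives a reaction energy in electronic energy between the minima at the two ends of the path at B3LYP-D3(BJ)/def2-SVP in the gas phase that comes to 76.2 kcal/mol.

What remains of these numbers when the dispersion term is left out? The calculation then gives a barrier in electronic energy above the minimum at the reactant end of the path at B3LYP/def2-SVP//B3LYP-D3(BJ)/def2-SVP in the gas phase that comes to 91.4 kcal/mol. As for the size of that change, at B3LYP-D3(BJ)/def2-SVP, in electronic energy, the D3(BJ) dispersion term moves the barrier, counted from the minimum at the reactant end of the path, by 0.3 kcal/mol, which counts as about the same. For the product end it gives a reaction energy in electronic energy between the minima at the two ends of the path at B3LYP/def2-SVP//B3LYP-D3(BJ)/def2-SVP in the gas phase that comes to 76.5 kcal/mol.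

And what does the third level give? For the climb the calculation gives a barrier in electronic energy above the minimum at the reactant end of the path at M06-2X/def2-TZVP//B3LYP-D3(BJ)/def2-SVP in the gas phase that comes to 89.0 kcal/mol, and for the product end a reaction energy in electronic energy between the minima at the two ends of the path at M06-2X/def2-TZVP//B3LYP-D3(BJ)/def2-SVP in the gas phase that comes to 73.3 kcal/mol. Which way does the barrier move, and by how much? According to the calculation, in electronic energy in the gas phase, the change from B3LYP-D3(BJ)/def2-SVP to M06-2X/def2-TZVP//B3LYP-D3(BJ)/def2-SVP lowers the barrier, counted from the minimum at the reactant end of the path, by 2.1 kcal/mol.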